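In `CO[C@H]1C[O:1][C@H:9]1[CH3:5]>>CO[C@H]1C[O+:1]=[C-:9]1.[CH4:5]`, carbon C9 carries a methyl group, C5, and a hydrogen, H9, and its neighbours are the ring oxygen O1 and a ring carbon with a methoxy group. This step is classed by the bonds that change in it: a carbon-hydrogen bond forms, a carbon-carbon bond breaks, a carbon-hydrogen bond breaks and a carbon-oxygen single bond becomes a double bond; the other members are steps that start from one molecule, taken from two public data sets and computed anew, that share this pattern. The class takes in which changing bonds share an atom and leaves out all else in a structure; in size the members go up to 10 non-hydrogen atoms.

The reactant `CO[C@H]1C[O:1][C@H:9]1[CH3:5]` is an oxetane, a saturated four-membered ring of one oxygen and three carbons, in which a methylene carbon links O1 to the methoxy-bearing carbon. The reacting atoms all lie at one end of this molecule: C9, its methyl carbon C5, its hydrogen H9, and the adjacent ring oxygen O1. The C9-H9 bond breaks and the C9-C5 bond breaks in the same step, and the C5-H9 bond forms. The methyl group and H9 thereby leave the ring as one new molecule, methane, `[CH4:5]`. What is new in the other product, `CO[C@@H]1[C-:9]=[O+:1]C1`, lies at O1 and C9. The O1-C9 bond rises to a double bond; O1 bears a formal positive charge, and C9, now bonded to O1 and one ring carbon alone, bears a formal negative charge. At the saddle point, C5, H9 and C9 form a three-membered ring of reacting atoms, and O1 lies outside it.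

In this class one molecule passes through the saddle point; its barriers here are measured from the minimum at the reactant end of the path, at B3LYP-D3(BJ)/def2-SVP, gas phase, on that level's own geometries and harmonic frequencies. To the electronic barrier is added the change in zero-point energy, the energy that a molecule's vibrations keep even at absolute zero. This step has an electronic barrier of 88.5 kcal/mol; with zero-point energy it stands at 83.3 kcal/mol: a correction of -5.2 kcal/mol. 199 of this class's steps give a median correction of -4.3 kcal/mol; their middle four fifths span -5.3 kcal/mol to -3.2 kcal/mol; the step told here lies inside that range. For a further step of the class: its electronic barrier less 4.3 kcal/mol, margin 1.1 kcal/mol: enough in at least four of five counted steps. Applied here the rule yields 84.2 kcal/mol, the calculation 83.3 kcal/mol; that leaves 0.9 kcal/mol, which is inside the margin.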